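Which bonds have to be made and broken in `CO[C:6]1=[C:2](c2ncco2)[CH2:1][O:3][C:8](=O)[CH2:7]1>>CO[C:6]([C:2](c1ncco1)=[CH2:1])=[CH2:7].O=[C:8]=[O:3]`, and between which labelled atoms?

C7-C8 and C1-O3 have to break, and no bond has to form between atoms that start apart. As drawn, from left to right, this step is a retro-hetero-Diels-Alder loss of carbon dioxide from a 3,6-dihydro-2-pyranone to a diene.

The reactant is a six-membered lactone whose ring runs C6, C2, C1, O3, C8, C7 and back to C6. C6 and C2 are joined by the ring's double bond. C6 bears a methoxy group, and C2 bears an oxazole ring through the carbon between that ring's nitrogen and oxygen. C1 and C7 are methylene carbons: C1 is bound to the ring oxygen O3, and C7 to the carbonyl carbon C8, which also holds an exocyclic oxygen. Breaking the two bonds releases C8 with both its oxygens as carbon dioxide, in which O3-C8 rises to a double bond. In the open-chain diene, C7-C6 rises to a double bond, C2-C1 rises to a double bond, and C6-C2 drops to a single bond, with C7 and C1 as methylene ends.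

The two barriers are taken from the reactant at its lowest located minimum; one level serves throughout, B3LYP-D3(BJ)/def2-SVP in the gas phase, for geometries and harmonic frequencies too; in this class one molecule passes through the saddle point. No vibration is ever at rest; what all of them keep at absolute zero is the zero-point energy, and its change enters the barrier. -2.1 kcal/mol: that is the correction of this step, whose barrier is 33.4 kcal/mol in electronic energy and 31.3 kcal/mol with zero-point energy. -2.5 kcal/mol is the median correction over 491 of the class's steps, and -2.8 kcal/mol to -2.1 kcal/mol holds four in five of them; the step told here lies at the upper end of that range. On a further step of the class take 2.5 kcal/mol off the electronic barrier and keep a margin of 0.4 kcal/mol: that held in at least four of five counted steps. The rule's answer for this step is 30.9 kcal/mol, the calculated barrier 31.3 kcal/mol; they part by 0.4 kcal/mol: inside the margin.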